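Let us put the step on the board: `[C@@]([NH2+:6]CCC)([O-:1])(c1ccc2c([n+]1[O-])c(ccc2)O)OC.[nH:10]1[c:3](cccc1)=[O:5]>>Oc1cccc2c1[n+](c(cc2)[C@@](OC)([NH:6]CCC)[OH:1])[O-].[n:10]1[c:3]([OH:5])cccc1`

The forecaster thought of the two separated charges, which would be poorly supported in the gas phase. Before we follow that thought, let us read the drawing. In the substrate, N6 carries a positive charge and H6, O1 carries a negative charge, and both atoms stand on one carbon. In the pyridone, N10 carries H10 and O5 is double bonded to C3. O1-H10 and H6-O5 form, while N6-H6 and N10-H10 break. Each of the two hydrogens changes partner: H10 goes from N10 to O1, and H6 goes from N6 to O5. What happens here is a proton relay through 2-pyridone that turns a zwitterionic tetrahedral adduct into the neutral one.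

Now back to the forecaster's reasoning. The forecaster judged the alkoxide to be a very strong base, even with the methoxy group and the N-oxide ring on the same carbon. It reasoned that the ammonium would be unusually acidic because of the adjacent oxygen substituents. The forecaster argued that neutralising this charge pair should be strongly downhill. That gain should outweigh the modest cost of moving the pyridone to its hydroxy tautomer. The forecaster inferred a low barrier for a step so strongly downhill. It reasoned that zero-point loss from the two moving protons would bring that barrier down further.

What about the hydrogen on the ammonium nitrogen? H6 should remain mainly on N6 in the transition structure, with N6-H6 moderately stretched beyond its normal length. The forecaster reasoned that O5 would become a good base only once the ring had developed pyridonate character. The forecaster pictured O5 and H6 in the transition state as a short, strong contact that should stay well above the length of a finished hydroxyl bond.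

Now we turn to the calculation. For all that comes next, gas-phase free energy (Grimme's treatment of low modes, 298 K, 1 atm) is meant, counted from the path's first minimum; at the reactant end the molecules form a single complex. Behind coordinates and energies stands OrbMol v2, a neural network potential.

How high is this step? The computation finds a barrier of 1.3 kcal/mol. The blind forecast of 3.0 kcal/mol for the barrier lay 1.7 kcal/mol too high. For the step as a whole we write down a reaction energy of -1.7 kcal/mol, from one end of the path to the other, the products lying together as one complex. At this level, and counted from complex to complex, the step is less downhill than the forecaster expected. Just one starting conformer and arrangement of the partners was followed.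

Next we take the geometry, one proton at a time, beginning with H10. We write N10-H10 measuring 1.05 Å at the reactant end of the path, against N10-H10 measuring 1.36 Å at the transition state. Next to it stands O1-H10 measuring 1.14 Å in the transition structure, against O1-H10 measuring 0.99 Å at the product end of the path. Wiberg bond orders are those of GFN2-xTB. On H10 we then have an N10-H10 bond order of 0.35 in the transition structure, beside an O1-H10 bond order of 0.52. On the oxygen of the pyridone we note an O5-C3 bond order of 1.39.

Now we come to H6. On the nitrogen side we write N6-H6 measuring 1.04 Å at the start of the path, against N6-H6 measuring 1.10 Å at the saddle. The guess of 1.15 Å for N6-H6 turned out 0.05 Å too long. The same proton carries an N6-H6 bond order of 0.70, beside an H6-O5 bond order of 0.19. On the oxygen side we put up H6-O5 measuring 1.00 Å at the path's product end, against H6-O5 measuring 1.50 Å at the saddle point. The guess of 1.45 Å for H6-O5 proved 0.05 Å too short. The potential approximates ωB97M-V with def2-TZVPD. A fit to DFT on similar steps lowered the energy of the saddle point by three tenths of a kcal/mol. The drawing leaves out a hydrogen bond from a hydrogen on nitrogen of the substrate to an oxygen of the substrate, present at the start and at the saddle point.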